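In `C[N+:4](=[CH2:2])[CH2-:6].C[C:7]#[CH:5]>>C[N:4]1[CH2:2][CH:5]=[C:7](C)[CH2:6]1` a methyl group sits on N4 and another on C7. Every other position at the reacting atoms holds hydrogen: C2 and C6 carry two hydrogens each, and C5 carries one. The step drawn here, read from left to right, is a 1,3-dipolar cycloaddition of an azomethine ylide to an alkyne.

The ylide is a three-atom chain of C2, N4 and C6, with its methyl group on the middle atom. As drawn, N4 bears a positive charge and C6 a negative charge, so the molecule is neutral overall. C2 is joined to N4 by a double bond, and C6 is joined to N4 by a single bond. Both chain ends are methylene carbons, and the drawing tells them apart by where the double bond and the negative charge stand. The alkyne is propyne: C5 is the terminal carbon with its hydrogen, C7 is the inner carbon with the methyl group, and a triple bond joins the two.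

The chain ends of the ylide meet the two alkyne carbons: C2 bonds to C5, and C6 bonds to C7. Two bonds form, C2-C5 and C6-C7, and neither molecule loses an atom. C2-N4 drops to a single bond. C5-C7 drops from a triple to a double bond. The product is a neutral five-membered ring of one nitrogen and four carbons, with its one double bond between C5 and C7. N4 now bears its methyl group and no charge, C5 its hydrogen and C7 its methyl group, while C2 and C6 are methylene carbons of the ring.

Barriers from the complex of the two partners, in electronic energy, in the gas phase, on geometries optimised at B3LYP-D3(BJ)/def2-SVP. Counted from the separated molecules this step's barrier at B3LYP-D3(BJ)/def2-SVP is negative, -0.8 kcal/mol: the two first bind to a complex 4.4 kcal/mol below them, and the saddle point still lies below where they started; so the barriers here count from that complex. The depth of the complex is no sharp number here: in a double-zeta basis close partners borrow each other's basis functions, and that lowers both the complex and the transition state by a few kcal/mol against the separated molecules. From B3LYP-D3(BJ)/def2-SVP to B3LYP-D3(BJ)/def2-TZVP this step's barrier goes from 3.6 kcal/mol to 4.8 kcal/mol: by +1.2 kcal/mol. Of its class 137 steps are computed alike: for them that move has a median of +0.9 kcal/mol, and eight of ten lie between +0.2 kcal/mol and +1.4 kcal/mol: this step lies inside that span. The barrier at B3LYP-D3(BJ)/def2-SVP with the class's median added came within 0.7 kcal/mol of the barrier at B3LYP-D3(BJ)/def2-TZVP in eight of ten or more of these steps: allow for as much on a next step of the class. For this step too the sum came within the allowance: 4.5 kcal/mol, 0.3 kcal/mol from its barrier at B3LYP-D3(BJ)/def2-TZVP; taken as it is, the barrier at B3LYP-D3(BJ)/def2-SVP misses that at B3LYP-D3(BJ)/def2-TZVP by 1.2 kcal/mol; this step is one of the 137 steps counted.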